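What barrier and reaction energy does this step have at each of three levels of theory, and how far do the numbers differ from level to level? In `C1CC1[N+:5](=[CH2:4])[O-:9].C1COC([C:2]#[CH:7])O1>>C1COC([C:2]2=[CH:7][O:9][N:5](C3CC3)[CH2:4]2)O1`, N5 carries a cyclopropyl group, the oxygen O9 and the methylene end C4; on the triple bond, C2 carries a ring carbon flanked by two oxygen atoms, and C7 carries a hydrogen. As drawn, from left to right, this step is a 1,3-dipolar cycloaddition of a nitrone to an alkyne. Two bonds form, C4-C2 and O9-C7. C4-N5 drops to a single bond, and C2-C7 drops to a double bond. At the saddle point the reacting atoms form a ring of five atoms. That saddle point and the minima on both sides were optimised at B3LYP-D3(BJ)/def2-SVP, and the other two levels here are single points on those geometries.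

How high is the saddle point at the geometry's own level, and what lies at the other end of the path? Energies are given in electronic energy at B3LYP-D3(BJ)/def2-SVP in the gas phase and a barrier is counted from the complex of the two partners, unless something else is named. The calculation gives a barrier that comes to 13.6 kcal/mol in electronic energy above the complex of the two partners at B3LYP-D3(BJ)/def2-SVP in the gas phase. The whole step comes with a reaction energy of -44.9 kcal/mol in electronic energy between the minima at the two ends of the path at B3LYP-D3(BJ)/def2-SVP in the gas phase.

What does M06-2X/6-311+G(d,p) give as a single point on those geometries? This single point yields a barrier that comes to 17.6 kcal/mol in electronic energy above the complex of the two partners at M06-2X/6-311+G(d,p)//B3LYP-D3(BJ)/def2-SVP in the gas phase. For the whole step it has a reaction energy of -44.3 kcal/mol in electronic energy between the minima at the two ends of the path at M06-2X/6-311+G(d,p)//B3LYP-D3(BJ)/def2-SVP in the gas phase. Which way does the barrier shift against the geometry's own level, and by how much? From B3LYP-D3(BJ)/def2-SVP to M06-2X/6-311+G(d,p)//B3LYP-D3(BJ)/def2-SVP the barrier, counted from the complex of the two partners, rises by 4.0 kcal/mol; both barriers are in electronic energy in the gas phase.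

The same questions go to ωB97M-V/def2-TZVP. Its single point yields a barrier that comes to 17.2 kcal/mol in electronic energy above the complex of the two partners at ωB97M-V/def2-TZVP//B3LYP-D3(BJ)/def2-SVP in the gas phase. The whole step here comes with a reaction energy of -46.3 kcal/mol in electronic energy between the minima at the two ends of the path at ωB97M-V/def2-TZVP//B3LYP-D3(BJ)/def2-SVP in the gas phase. And the shift of the barrier against the geometry's own level? From B3LYP-D3(BJ)/def2-SVP to ωB97M-V/def2-TZVP//B3LYP-D3(BJ)/def2-SVP the barrier, counted from the complex of the two partners, rises by 3.6 kcal/mol; both barriers are in electronic energy in the gas phase.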